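How high is the barrier to turning this amide? We turn to the drawing.

`C/[C:2](c1ccc2ccnc(N)c2c1)=[C:5](\F)[C:8](=[O:4])[NH:7][c:1]1ccc(-c2ccnc(C(N)=O)c2)c[cH:6]1`

We read the moving part straight off it: C8-N7, which joins the carbonyl carbon C8, bearing O4, to N7, bearing H7 and an aryl ring through C1. The motion is a rotation about the carbon-nitrogen bond in an N-aryl amide. On the acyl side, C8 is bonded to C5, which carries a fluorine and a carbon-carbon double bond to C2, and C2 holds a methyl group and an aminoisoquinoline. The aryl ring on N7 carries a pyridine ring with a primary amide group at its far end. OrbMol v2 (a neural network potential) produced both geometries and energies.

The forecaster, who saw only the drawing and the motion, began with the start, a familiar anilide form with C1 on the oxygen side, H7 in a weak attractive contact with the fluorine on C5, and the aryl ring free to lie in the amide plane. The end form lost that contact and pushed the ring toward the fluorovinyl fragment, forcing it to twist, and the forecaster therefore placed it uphill, somewhat more than for a plain anilide. Turning the bond took the nitrogen lone pair out of overlap with the carbonyl, and the forecaster saw that loss as the main cost. An aryl group on nitrogen already competed for that pair, which the forecaster took to cheapen the turn relative to an alkyl amide. The withdrawing fluorine pulled the other way, alkene conjugation offset it slightly, and at the saddle point the lone pair could partly reach the ring. The forecaster also reasoned that C8-N7 gave up its double-bond character at the saddle point and stretched.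

Now we put the calculation on the board, starting with the atoms around the moving bond. C1 and H7 trade places: C1 is on the side of O4 in the first minimum, H7 in the second minimum. The dihedral angle O4-C8-N7-H7 moves from about 180° in the first minimum to 70° in the transition state and to about 10° in the second minimum. The dihedral angle O4-C8-N7-C1 is about 0° in the first minimum, -62° at the transition state and about -170° in the second minimum. At the transition state both groups on N7 lean toward O4, one on each face of the carbonyl plane. The axis itself comes next. At the transition state C8-N7 is 1.44 Å; it is 1.36 Å in the first minimum and 1.37 Å in the second minimum. The guess of 1.43 Å for the axis at the transition state ended up 0.01 Å too short. The angle sum at N7 is 360° in the first minimum, about 340° at the saddle point and 360° in the second minimum. Then we look at the neighbouring bonds. C5-C8 turns as well on the way. The departure from flat about C5-C8 passes from about 10° in the first minimum to about 35° at the saddle point and to about 45° in the second minimum. A turn about N7-C1 comes with the motion. The twist about N7-C1 (zero when flat) reads about 35° in the transition state, against about 0° in the first minimum and about 35° in the second minimum. The potential approximates ωB97M-V with def2-TZVPD. With the geometry on the board, we move to the energies. Energies are gas-phase electronic energy, measured from the first minimum. We find a barrier of 18.2 kcal/mol. The barrier belongs to a single initial conformer. On the barrier the forecaster gave 16.5 kcal/mol, which is 1.7 kcal/mol too low. Counted from the start, the final form is 4.8 kcal/mol higher, and that leaves 13.4 kcal/mol for the reverse step. For end minus start the guess came to 5.0 kcal/mol, 0.2 kcal/mol too high. Just one of the two paths over the top was calculated.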